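`COC(=O)[C:6]1=[CH:8][C@@H:4]2[C@@H](OC)C[C@H:5]1[O:7][C:9]2=O`

The question asks what happens to C4-C9 and C5-O7 in `COC(=O)[C:6]1=[CH:8][C@@H:4]2[C@@H](OC)C[C@H:5]1[O:7][C:9]2=O>>COC(=O)[C:6]1=[CH:5]C[C@H](OC)[CH:4]=[CH:8]1.O=[C:9]=[O:7]`. As drawn, from left to right, this step is a retro-Diels-Alder loss of carbon dioxide from the bicyclic adduct of a 2-pyrone and an alkene.

C4-C9 and C5-O7 are the two bonds that have to break, and the drawing shows no bond forming between atoms that stand apart in the reactant. The reactant holds two bridgehead carbons, C4 and C5, each bearing one hydrogen, and three bridges link them. One bridge is the lactone unit: C4 is bound to the carbonyl carbon C9, C5 is bound to the ring oxygen O7, and O7 is bound to C9, which also bears the carbonyl oxygen. Another bridge is C8-C6, the only carbon-carbon double bond of the reactant, with C8 bound to C4 and C6 bound to C5. C8 bears one hydrogen and C6 bears the ester group. The remaining bridge consists of two saturated carbons, a methoxy-bearing carbon on C4 and a methylene carbon on C5.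

As C4-C9 and C5-O7 break, C8-C6 drops to a single bond, while C4-C8 and C6-C5 each rise to a double bond. The new molecule `COC(=O)[C:6]1=[CH:5]C[C@H](OC)[CH:4]=[CH:8]1` is a cyclohexadiene, a ring of six carbons with the ester group on a diene carbon. C4 now bears one hydrogen and the methoxy-bearing carbon besides C8, and C5 bears one hydrogen and the methylene carbon besides C6. C9 and O7 leave as `O=[C:9]=[O:7]`, in which O7-C9 rises to a double bond.

B3LYP-D3(BJ)/def2-SVP for energies, geometries and harmonic frequencies alike, an ideal gas at 298.15 K and 1 atm; in this class one molecule passes through the saddle point, and barriers count from the reactant at its lowest located minimum. To reach a free energy of activation the electronic barrier is corrected for zero-point energy, for thermal enthalpy and, through minus the temperature times its change, for entropy. This step's barrier goes from 31.5 kcal/mol in electronic energy to 28.6 kcal/mol in free energy: by -2.9 kcal/mol. By itself the entropy term is -0.5 kcal/mol: on one molecule's way to the saddle point, translation and nearly all rotation stay as they were. -3.0 kcal/mol is the median correction over 244 of the class's steps, and -3.5 kcal/mol to -2.6 kcal/mol holds four in five of them; the step told here lies inside that range. With 3.0 kcal/mol taken off, the electronic barrier met the barrier in free energy within 0.5 kcal/mol in at least four of five counted steps; the same serves for a further step of the class. For this step the median correction gives 28.5 kcal/mol, the computed barrier 28.6 kcal/mol: a gap of 0.1 kcal/mol, inside the margin.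

How often such an estimate holds was counted on some computed cases of the class; for further cases it may hold less often.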